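Two reactions stand side by side here, both between a nitrile oxide and the same vinyl sulfide, `[CH2:1]=[CH:4]SC`. In one the dipole is `COc1ccc([C:7]#[N+:5][O-:9])cc1`, in the other `[CH:7]#[N+:5][O-:9]`. The carbon end of the dipole, C7, is bonded to N5, and N5 is bonded to the oxygen O9. In the alkene, C4 carries the methylthio group and C1 is the bare methylene end. The 4-methoxyphenyl member runs as `COc1ccc([C:7]#[N+:5][O-:9])cc1.CS[CH:4]=[CH2:1]>>COc1ccc([C:7]2=[N:5][O:9][CH2:1][C@H:4]2SC)cc1`, the hydrogen member as `[CH:7]#[N+:5][O-:9].CS[CH:4]=[CH2:1]>>CS[C@H:4]1[CH:7]=[N:5][O:9][CH2:1]1`.

Which bonds must form? C7 joins C4 and O9 joins C1, so the product holds a ring of five atoms: C7, N5, O9, C1 and C4. C4-C1 drops to a single bond, and C7-N5 drops from a triple to a double bond.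

What is changed? The group on C7 is a hydrogen atom in one member and a 4-methoxyphenyl ring in the other. It sits directly on an atom that gains a bond, and that bond runs to the atom bearing the methylthio group.

What should that swap do to the barrier? The forecaster reasoned that the ring would conjugate with the dipole and stabilise it in its ground state. It expected some of that conjugation to be sacrificed as C7 bends on the way to the transition state. The forecaster argued that the methoxy group would push electron density into the dipole and raise its frontier orbitals. It judged that the main interaction should run from the filled orbital of the alkene to the empty orbital of the dipole, and that a raised empty orbital would weaken it. The forecaster expected the hydrogen member to have the lower barrier, and it guessed a definite gap between the two.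

Barriers are counted from the separated molecules; unless something else is named they are given in electronic energy, in the gas phase, at ωB97M-V/def2-TZVP//B3LYP-D3(BJ)/def2-SVP. On the sign of the effect, the blind forecast that the hydrogen member would have the lower barrier does not hold: the barrier in electronic energy above the separated molecules at ωB97M-V/def2-TZVP//B3LYP-D3(BJ)/def2-SVP in the gas phase for the hydrogen member, 17.9 kcal/mol, is higher than that for the 4-methoxyphenyl member, 16.6 kcal/mol. The blind forecast of 3.5 kcal/mol for the gap by which the hydrogen member would lie below the other, both barriers taken in electronic energy above the separated molecules at ωB97M-V/def2-TZVP//B3LYP-D3(BJ)/def2-SVP in the gas phase, came out 4.8 kcal/mol too large. With the 4-methoxyphenyl group on C7 in place of hydrogen, the barrier in electronic energy above the separated molecules at ωB97M-V/def2-TZVP//B3LYP-D3(BJ)/def2-SVP in the gas phase of the 4-methoxyphenyl member lies 1.3 kcal/mol below that of the hydrogen member.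

What do the two transition states look like? In both, the reacting atoms form a ring of five atoms. The changed group stands on C7. The next bond to ask about is the one at that atom, C7-C4. Here the calculation finds that C7-C4 at the transition state of the hydrogen member, 2.15 Å, is shorter than that bond at the transition state of the 4-methoxyphenyl member, 2.22 Å. At the oxygen end the new bond is O9-C1, and in the optimised structures O9-C1 at the transition state of the 4-methoxyphenyl member, 2.24 Å, is shorter than that bond at the transition state of the hydrogen member, 2.33 Å.

By bond order is meant the Wiberg bond order in the IAO basis, at B3LYP-D3(BJ)/def2-SVP. Measured that way, the two members are about the same in the share of its change in bond order that C7-C4 has made and the share of its change in bond order that O9-C1 has made, all at the transition state. For the place on the path, the transition state is early in both members.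

Where does the step end? On the side of the five-membered ring, the reaction energy in electronic energy between the separate, relaxed molecules of the two sides at ωB97M-V/def2-TZVP//B3LYP-D3(BJ)/def2-SVP in the gas phase for the hydrogen member, -47.0 kcal/mol, and that for the 4-methoxyphenyl member, -47.7 kcal/mol, are about the same.

A second pair of barriers comes from the method behind the optimised structures, and there the barrier in electronic energy above the separated molecules at B3LYP-D3(BJ)/def2-SVP in the gas phase for the 4-methoxyphenyl member, 11.4 kcal/mol, is lower than that for the hydrogen member, 13.4 kcal/mol.

Which distance at the transition state goes along with the barrier in this pair?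

In this pair the lower barrier in electronic energy above the separated molecules at ωB97M-V/def2-TZVP//B3LYP-D3(BJ)/def2-SVP in the gas phase goes with the shorter O9-C1 distance at the transition state.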